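`C[C@H:9]([OH:5])[C@@H:7](N)[OH:1]`

As the reaction is drawn, a methyl group sits on C9 and an amino group on C7, and each of these two neighbouring carbons also carries one hydroxyl group and one hydrogen: `C[C@H:9]([OH:5])[C@@H:7](N)[OH:1]>>C[C@@H:9]([OH:1])[C@H:7](N)[OH:5]`. A class here gathers steps in which the same bonds change; in this step two carbon-oxygen bonds form and two carbon-oxygen bonds break; its fellow members are steps that start from one molecule, from two public data sets, recomputed here. The sorting looks at the changing bonds and at which of them share an atom, at nothing beyond in the molecule; the members hold up to 9 non-hydrogen atoms.

The reactant is one open-chain molecule with three carbons in a row: the methyl carbon, C9 and C7. C7 holds two heteroatoms, the nitrogen of the amino group and O1, and C9 holds one, O5. Both of the original carbon-oxygen bonds are lost: C7-O1 breaks and C9-O5 breaks. At the saddle point the reacting atoms C7, C9, O1 and O5 form a ring of four atoms. New in the product are C7-O5 and C9-O1, each a new bond: C7 now bears the amino group, O5 and a hydrogen, and C9 bears the methyl group, O1 and a hydrogen. The drawn configuration at C7 and at C9 is opposite to that in the reactant, and the product as drawn is the mirror image of the reactant.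

In this class one molecule passes through the saddle point; its barriers here are measured from the minimum at the reactant end of the path, at B3LYP-D3(BJ)/def2-SVP, gas phase, on that level's own geometries and harmonic frequencies. Vibrations keep half a quantum each even at absolute zero: the zero-point energy; its change on the way to the saddle point goes into the barrier. -3.8 kcal/mol: that is the correction of this step, whose barrier is 80.8 kcal/mol in electronic energy and 77.0 kcal/mol with zero-point energy. 127 steps of the class are counted: their median correction is -3.4 kcal/mol, and four of five run from -4.2 kcal/mol to -2.8 kcal/mol; this step's correction lies inside that range. Taking 3.4 kcal/mol off the electronic barrier of each of these steps gave the one with zero-point energy to within 0.8 kcal/mol in at least four cases in five: the margin to keep. On this step the rule predicts 77.4 kcal/mol, the calculation finds 77.0 kcal/mol, 0.4 kcal/mol away, inside the margin.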